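Which bonds can form when a dipole bearing a tert-butyl group meets an alkene bearing a trifluoroacetyl group, and what barrier does each rival path have?

The dipole `CC(C)(C)[N+:7](=[CH2:9])[O-:8]` carries the tert-butyl group on its middle atom N7, and N7 is bonded to the methylene carbon C9 and to the oxygen O8. The alkene `O=C(C(F)(F)F)[CH:2]=[CH2:6]` carries the trifluoroacetyl group on C2, while C6 is its unsubstituted methylene end. Both ends of the dipole must bond to the alkene, and there are two ways to pair them. Either C9-C6 and O8-C2 form, which puts the substituted carbon at oxygen, as in `CC(C)(C)[N+:7](=[CH2:9])[O-:8].O=C(C(F)(F)F)[CH:2]=[CH2:6]>>CC(C)(C)[N:7]1[CH2:9][CH2:6][C@H:2](C(=O)C(F)(F)F)[O:8]1`, or C9-C2 and O8-C6 form, which puts the substituted carbon at carbon, as in `CC(C)(C)[N+:7](=[CH2:9])[O-:8].O=C(C(F)(F)F)[CH:2]=[CH2:6]>>CC(C)(C)[N:7]1[CH2:9][C@H:2](C(=O)C(F)(F)F)[CH2:6][O:8]1`. The product ring has five atoms in both cases. On every path C9-N7 and C2-C6 drop to a single bond. Each pairing comes in two forms: in the endo form the trifluoroacetyl group points to the side of the dipole's middle atom, and in the exo form it points away from it. That makes four paths from the same two molecules.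

The forecaster reasoned that the trifluoroacetyl group would leave C6 the site most starved of electron density. It reasoned that O8 should therefore bond to C6 and that C2 should meet C9. The forecaster argued that an attack of O8 on C2 would be poorly matched and that those paths should have the higher barriers. The forecaster judged that the tert-butyl group on N7 would tell against each endo approach and that exo should lie below endo in both pairs. The forecaster expected that the barriers would rise from exo to endo among the substituted carbon at carbon paths, then from exo to endo among the substituted carbon at oxygen paths.

What follows is electronic energy at ωB97M-V/def2-TZVP on geometries from B3LYP-D3(BJ)/def2-SVP in the gas phase, with each barrier counted from the separated molecules, wherever nothing else is named. On the four barriers, the blind forecast that the barriers would rise in the order the exo substituted carbon at carbon path, the endo substituted carbon at carbon path, the exo substituted carbon at oxygen path and the endo substituted carbon at oxygen path does not hold: in rising order of the barrier in electronic energy above the separated molecules at ωB97M-V/def2-TZVP//B3LYP-D3(BJ)/def2-SVP in the gas phase: the endo substituted carbon at carbon path, -0.4 kcal/mol; the exo substituted carbon at carbon path, 1.9 kcal/mol, and the endo substituted carbon at oxygen path, 2.7 kcal/mol, about the same; the exo substituted carbon at oxygen path, 4.5 kcal/mol.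

Within the substituted carbon at carbon pair, the barrier in electronic energy above the separated molecules at ωB97M-V/def2-TZVP//B3LYP-D3(BJ)/def2-SVP in the gas phase of the exo substituted carbon at carbon path lies 2.3 kcal/mol above that of the endo substituted carbon at carbon path, and the endo substituted carbon at carbon path is favoured over the exo substituted carbon at carbon path, of the paths computed. Across the two endo paths, the barrier in electronic energy above the separated molecules at ωB97M-V/def2-TZVP//B3LYP-D3(BJ)/def2-SVP in the gas phase of the endo substituted carbon at oxygen path lies 3.1 kcal/mol above that of the endo substituted carbon at carbon path. The whole series spans a range of 4.9 kcal/mol between the lowest and the highest value of the barrier in electronic energy above the separated molecules at ωB97M-V/def2-TZVP//B3LYP-D3(BJ)/def2-SVP in the gas phase in the series. The levels tried differ in the path they name, and this verdict belongs to ωB97M-V/def2-TZVP. In the calculation, the geometry method shows a -6.1 kcal/mol barrier in electronic energy above the separated molecules at B3LYP-D3(BJ)/def2-SVP in the gas phase on the endo substituted carbon at oxygen path. Beside it stands a -5.4 kcal/mol barrier in electronic energy above the separated molecules at B3LYP-D3(BJ)/def2-SVP in the gas phase on the endo substituted carbon at carbon path.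

Now the transition states. By bond order is meant the Wiberg bond order in the IAO basis, by charge the IAO charge, at B3LYP-D3(BJ)/def2-SVP. On average the two forming bonds stand at 32% of their change in bond order at the transition state of the endo substituted carbon at oxygen path, and the transition state of the endo substituted carbon at oxygen path is early. There C9-C6 is further along than O8-C2 at the transition state of the endo substituted carbon at oxygen path. For the exo form of this pairing, on average the two forming bonds stand at 35% of their change in bond order at the transition state of the exo substituted carbon at oxygen path, and the transition state of the exo substituted carbon at oxygen path is early. Here at the transition state of the exo substituted carbon at oxygen path, C9-C6 is further along than O8-C2. Turning to the other pairing, on average the two forming bonds stand at 41% of their change in bond order at the transition state of the endo substituted carbon at carbon path, and the transition state of the endo substituted carbon at carbon path is central. In this structure at the transition state of the endo substituted carbon at carbon path, C9-C2 is less advanced than O8-C6. For its exo partner, on average the two forming bonds stand at 42% of their change in bond order at the transition state of the exo substituted carbon at carbon path, and the transition state of the exo substituted carbon at carbon path is central. Here too at the transition state of the exo substituted carbon at carbon path, O8-C6 is further along than C9-C2.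

Does the share of their change in bond order that the forming bonds have made go along with the barrier?

Among the four paths, in every pair that differs in both, the lower barrier in electronic energy above the separated molecules at ωB97M-V/def2-TZVP//B3LYP-D3(BJ)/def2-SVP in the gas phase goes with the larger mean share of their change in bond order that the two forming bonds have made at the transition state; in two further pairs the barrier differs though that share does not.

The charges on C9 come next: in rising order of the charge on C9 at the transition state: the endo substituted carbon at oxygen path, -0.19 e, and the exo substituted carbon at oxygen path, -0.18 e, about the same; the endo substituted carbon at carbon path, -0.15 e, and the exo substituted carbon at carbon path, -0.15 e, about the same.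

Does that charge go along with the barrier?

Among the four paths, in every pair that differs in both, the lower barrier in electronic energy above the separated molecules at ωB97M-V/def2-TZVP//B3LYP-D3(BJ)/def2-SVP in the gas phase goes with the less negative charge on C9 at the transition state; in two further pairs the barrier differs though that charge does not.

Last come the reaction energies: in rising order of the reaction energy in electronic energy between the separate, relaxed molecules of the two sides at ωB97M-V/def2-TZVP//B3LYP-D3(BJ)/def2-SVP in the gas phase: the exo substituted carbon at oxygen path, -33.9 kcal/mol; the endo substituted carbon at oxygen path, -31.1 kcal/mol; the exo substituted carbon at carbon path, -29.9 kcal/mol, and the endo substituted carbon at carbon path, -29.6 kcal/mol, about the same.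

Does the reaction energy go along with the barrier here?

Among the four paths, in every pair that differs in both, the lower barrier in electronic energy above the separated molecules at ωB97M-V/def2-TZVP//B3LYP-D3(BJ)/def2-SVP in the gas phase goes with the higher reaction energy between the separate, relaxed molecules of the two sides; in one further pair the barrier differs though the reaction energy does not.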